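In the reactant `[H]/[O+]=[C-:3]/[C:8](=[CH:5]\[NH2:6])[CH2:1]C`, C8 carries three carbon neighbours: C3, which bears the protonated oxygen and a formal negative charge beside the positive oxygen; C5, joined to C8 by a double bond and holding the amino nitrogen N6; and C1, the methylene carbon of an ethyl group. In the product `C[CH2:1][CH:5]([C:8]#[C:3]O)[NH2:6]`, the ethyl group stands on C5, next to the amino group, and C8 is left with two neighbours only. Two events can be read off the drawn structures. C5-C1 forms and C1-C8 breaks, so the ethyl group shifts from one carbon to its neighbour. The drawn bonds around C8 are rearranged in the same step: C5-C8 drops to a single bond, and the link between C3 and C8 is drawn single in the reactant and triple in the product, while the bond from C3 to oxygen drops from double to single, leaving a hydroxyl group on C3. At the saddle point three of the five labelled atoms form a ring, and a bond that changes lies outside that ring. The saddle point and the minima on both sides were optimised at B3LYP-D3(BJ)/def2-SVP in the gas phase; the other levels are single points on those structures. How high is the barrier for moving an alkyl group across this carbon-carbon bond, and by how much does the number differ between the levels? What does the dispersion term contribute? A convention comes before any energy: unless something else is named, an energy here is an electronic energy at B3LYP-D3(BJ)/def2-SVP in the gas phase, and a barrier is counted from the minimum at the reactant end of the path. For the dispersion term alone, at B3LYP-D3(BJ)/def2-SVP, in electronic energy, the D3(BJ) dispersion term moves the barrier, counted from the minimum at the reactant end of the path, by 0.1 kcal/mol, which counts as about the same. Next in line is a different functional with a triple-zeta basis set: set against B3LYP-D3(BJ)/def2-SVP, M06-2X/def2-TZVP//B3LYP-D3(BJ)/def2-SVP lowers the barrier, counted from the minimum at the reactant end of the path, by 1.9 kcal/mol, both in electronic energy in the gas phase. For the remaining level, set against B3LYP-D3(BJ)/def2-SVP, ωB97M-V/def2-TZVP//B3LYP-D3(BJ)/def2-SVP moves the barrier, counted from the minimum at the reactant end of the path, by 0.2 kcal/mol, which counts as about the same, both in electronic energy in the gas phase. The barriers themselves are given in this order of levels: with the saddle point and the minima on both sides kept as optimised at B3LYP-D3(BJ)/def2-SVP, the barrier in electronic energy above the minimum at the reactant end of the path in the gas phase comes to 58.2 kcal/mol at B3LYP-D3(BJ)/def2-SVP, 58.1 kcal/mol at B3LYP/def2-SVP, 56.3 kcal/mol at M06-2X/def2-TZVP and 58.0 kcal/mol at ωB97M-V/def2-TZVP. Where does the product lie relative to the reactant? At the geometry's own level the calculation gives a reaction energy of 3.2 kcal/mol in electronic energy between the minima at the two ends of the path at B3LYP-D3(BJ)/def2-SVP in the gas phase. Leaving out the dispersion term yields a reaction energy of 2.7 kcal/mol in electronic energy between the minima at the two ends of the path at B3LYP/def2-SVP//B3LYP-D3(BJ)/def2-SVP in the gas phase. The third level returns a reaction energy of -3.4 kcal/mol in electronic energy between the minima at the two ends of the path at M06-2X/def2-TZVP//B3LYP-D3(BJ)/def2-SVP in the gas phase. The fourth level has a reaction energy of 0.5 kcal/mol in electronic energy between the minima at the two ends of the path at ωB97M-V/def2-TZVP//B3LYP-D3(BJ)/def2-SVP in the gas phase.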